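Let us start with the drawing, and you read it with me: `Clc1cc[nH:3][c:8](=[O:2])n1.[OH2:7]>>Clc1cc[n:3][c:8]([OH:2])n1.[OH2:7]`. On the left you have a six-membered ring with two nitrogens. N3 carries the hydrogen H3. Its neighbour C8 carries the oxygen O2 as a carbonyl group, and the other neighbour of C8 is the second ring nitrogen. The chlorine sits on the ring carbon next to that second nitrogen, and the remaining two ring carbons each carry a hydrogen. Beside the ring you have one water molecule, with O7 bonded to H7.

The step drawn here, read from left to right, is a tautomerisation by a 1,3-proton shift over one relay molecule.

What has to change? Compare the two sides and you see H3 moving from N3 to O7, and H7 moving from O7 to O2. Two bonds form, H3-O7 and O2-H7, and two break, H3-N3 and O7-H7. In the drawing, C8-O2 drops to a single bond.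

Now fix the terms for everything that comes: the setting, unless another is named: electronic energy, B3LYP-D3(BJ)/ma-def2-SVP (with p functions on hydrogen), a conductor-like polarizable continuum model of water, with a barrier measured from the complex of the two partners; the geometries were optimised in that medium too. Bond orders are Wiberg bond orders in the IAO basis.

Take the hydrogens one at a time. Do H3-O7 and H3-N3 change together, or one after the other? Along the path H3-O7 and H3-N3 change together. And what about O2-H7 and O7-H7? Along the path O2-H7 and O7-H7 change together. Along the path the bonds change in one stage.

Now you walk the path from the reactant end. Put your eye on H3, caught between N3 and O7, and on H7, caught between O7 and O2. In the calculation, the point at 51% of the stretch of the path in which the bonds change has an electronic energy at B3LYP-D3(BJ)/ma-def2-SVP (with p functions on hydrogen) in a conductor-like polarizable continuum model of water of 15.3 kcal/mol above the complex of the two partners, with 1.15 Å for H3-O7 (bond order 0.48), 1.40 Å for O2-H7 (0.29), 1.39 Å for H3-N3 (0.39), 1.08 Å for O7-H7 (0.58).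

Where does the transition state lie? The transition state lies at 53% of the stretch of the path in which the bonds change. How high is the climb to it? The calculation gives a barrier of 15.4 kcal/mol at B3LYP-D3(BJ)/ma-def2-SVP (with p functions on hydrogen) in a conductor-like polarizable continuum model of water, in electronic energy, above the complex of the two partners. Beside it stands a barrier of 16.6 kcal/mol at ωB97M-V/def2-TZVP//B3LYP-D3(BJ)/ma-def2-SVP (with p functions on hydrogen) in a conductor-like polarizable continuum model of water, in electronic energy, above the complex of the two partners.

And how far have the bonds come there? The four forming and breaking bonds have made 50% of their change in bond order at the transition state, on average: by that measure (under 40% early, over 60% late) it is central; where it lies on the way, in per cent of the stretch, is another measure. Which of the two new bonds has come further at that saddle point? At the transition state, H3-O7 is further along than O2-H7.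

Stay with the same four bonds as you go on along the path: the point at 100% of the stretch of the path in which the bonds change has an electronic energy at B3LYP-D3(BJ)/ma-def2-SVP (with p functions on hydrogen) in a conductor-like polarizable continuum model of water of 6.2 kcal/mol above the complex of the two partners, with 0.99 Å for H3-O7 (bond order 0.73), 1.01 Å for O2-H7 (0.69), 1.77 Å for H3-N3 (0.14), 1.63 Å for O7-H7 (0.16). For the whole step, the calculation arrives at a 5.5 kcal/mol reaction energy at B3LYP-D3(BJ)/ma-def2-SVP (with p functions on hydrogen) in a conductor-like polarizable continuum model of water, in electronic energy, between the minima at the two ends of the path.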